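Student: What does the aryl radical in this molecule do with the allyl group beside it?

Tutor: How close do the radical carbon and the double bond stand at the saddle point, and how high does the barrier lie? Let us begin with the structures. The reaction as drawn is `Fc1ccc(cc1)Cc1c(OC[CH:5]=[CH2:7])[c:2]c(O)c(C(c2ccc(Oc3ccccc3)cc2)=O)c1>>c1cc(ccc1Cc1c2[c:2]([C@H:5]([CH2:7])CO2)c(c(C(=O)c2ccc(cc2)Oc2ccccc2)c1)O)F`.

What happens here is an attack of an aryl radical on an allyl group that makes a five-membered ring.

The radical sits on C2, a ring carbon that carries no hydrogen. On one side of C2 stands the ring carbon bearing the hydroxy group; on the other stands the ring carbon bearing the allyl ether oxygen. That oxygen carries a methylene group, and the methylene group carries C5, which has one hydrogen and is double-bonded to the terminal carbon C7.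

Now compare the two drawings. One bond forms, C5-C2, and none breaks. C7-C5 drops to a single bond, and in the product the radical is drawn on C7.

Two questions come from this. How far apart are C5 and C2 at the transition state, and what has become of C7-C5 there? The double bond in the calculation comes out as C7-C5 at 1.32 Å at the path's reactant end. The optimised transition state has a C5-C2 length of 2.37 Å at the transition state and C7-C5 at 1.34 Å in the transition structure. On the other side stand C5-C2 at 1.52 Å at the product end and C7-C5 at 1.49 Å at the end of the path.

How high, then, is the barrier? For the energies we use the setting: gas-phase electronic energy, with barriers counted from the minimum on the reactant side. The source of the geometries and energies is OrbMol v2 (a neural network potential). For this closure the computation shows a barrier that comes to 1.7 kcal/mol. The barrier is that of a single initial conformer.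

And where does the step finish? Computed over the whole step, it shows a reaction energy that comes to -35.9 kcal/mol between the path's two minima. The potential was trained to match ωB97M-V in def2-TZVPD.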